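`COC(=O)C[S@@:9]([CH2:3][C:6](C)=[CH2:5])=[N:2]C(C)=O`

On the left, sulfur S9 carries three groups: a methylene bonded to a methyl ester group, the allyl methylene C3, and nitrogen N2, which is drawn double-bonded to sulfur and bears an acetyl group. Next to C3 stands C6, which holds a methyl group and is double-bonded to the end methylene C5. The step as drawn is `COC(=O)C[S@@:9]([CH2:3][C:6](C)=[CH2:5])=[N:2]C(C)=O>>COC(=O)C[S:9][N:2](C(C)=O)[CH2:5][C:6](C)=[CH2:3]`. As drawn, from left to right, this step is a [2,3] rearrangement of an allyl sulfilimine to an N-allyl sulfenamide.

The reactant is an open-chain molecule with a defined configuration drawn at S9. The product is also open-chain, and no configuration is drawn at its sulfur, which has two partners: N2 and the methylene of the ester arm. N2 in the product has three single-bonded partners: S9, the acetyl carbon and C5. The new bond on the product side is C5-N2, which forms at the methylene end of the old alkene. C3-S9 breaks, and C3 ends up as the methylene end of the new alkene. C6-C3 rises to a double bond, and C5-C6 drops to a single bond. The link between sulfur and nitrogen is drawn double on the left and single on the right.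

The comparison is of electronic energies in the gas phase; reaction energies are differences between the reactant and the product, each at its lowest located minimum; one set of geometries, optimised at B3LYP-D3(BJ)/def2-SVP, serves both levels. For this step the calculation gives a reaction energy of -28.0 kcal/mol at B3LYP-D3(BJ)/def2-SVP and of -20.7 kcal/mol at ωB97M-V/def2-TZVP: the reaction energy shifts by +7.3 kcal/mol. Within the class, over 70 counted steps, the shift has a median of +6.8 kcal/mol, eight of ten from +5.8 kcal/mol to +8.2 kcal/mol; among those counted, this step lies inside that span. On a further step of the class, add 6.8 kcal/mol to the value at B3LYP-D3(BJ)/def2-SVP, and the result estimates that step's reaction energy at ωB97M-V/def2-TZVP, with a margin of 1.4 kcal/mol, that span's farthest reach from its median; such a margin covers the move from one level to the other and says nothing of the error left at the second. Worked on this step, -28.0 kcal/mol plus 6.8 kcal/mol makes -21.2 kcal/mol, against -20.7 kcal/mol at ωB97M-V/def2-TZVP, a gap of 0.5 kcal/mol, inside the margin; if the 6.8 kcal/mol is left out, the gap comes to 7.3 kcal/mol.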